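`[Cl:7][C:1][Cl:4].CC(=O)OCC[C:3]#[CH:2]`

The question is which bonds change along this path, where its transition state lies, and how high its barrier stands. C1 is a carbon bonded to two chlorine atoms, Cl4 and Cl7, and to nothing else. C2 is the terminal carbon of an alkyne and bears one hydrogen. C3, its neighbour across the triple bond, bears a chain of two methylene groups that ends at the oxygen of an ester group.

The step as drawn is `[Cl:7][C:1][Cl:4].CC(=O)OCC[C:3]#[CH:2]>>CC(=O)OCC[C:3]1=[CH:2][C@@:1]1([Cl:7])[Cl:4]`. As drawn, from left to right, this step is an addition of a singlet carbene to an alkyne (a cyclopropene forms). Two bonds form, C1-C2 and C1-C3. Both chlorine atoms stay on C1 as drawn, and the ester group takes no part in the drawn change. The drawn product `CC(=O)OCCC1=CC1(Cl)Cl` holds a three-membered ring, and the triple bond of the alkyne is drawn there as a double bond.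

From the structures, the forecaster reasoned that the carbene would be strongly electrophilic. It reasoned that the empty orbital on C1 would take up density from an alkyne pi bond, while the filled orbital would begin to give density back. The forecaster expected C1 to sit closer to the open terminal carbon C2 at the transition state. It expected C1-C2 to form ahead of C1-C3, with the bond to the substituted carbon closing later. The forecaster reasoned that the path should run in one stage, with no intermediate and no hidden second event. The forecaster expected an early transition state since it judged the carbene highly reactive and the reaction strongly exothermic. The forecaster guessed a figure for the barrier above the complex. It thought that an alkyne should hold its pi electrons more tightly than an alkene. It reasoned that the ester group should withdraw weakly and should add marginally to the barrier.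

Now to the calculation. Throughout what comes next, energies are given in electronic energy at B3LYP-D3(BJ)/def2-SVP in the gas phase, unless something else is named, and a barrier is counted from the complex of the two partners. Bond orders are Wiberg bond orders in the IAO basis.

Where on the path does the transition state lie? The transition state lies at 32% of the stretch of the path in which the bonds change. At that saddle point, the things to look at are the distances from C1 to the two alkyne carbons and the bond orders that go with them. In the calculation, 32% into the stretch of the path in which the bonds change, the electronic energy at B3LYP-D3(BJ)/def2-SVP in the gas phase stands at 3.7 kcal/mol above the complex of the two partners; C1-C2 is 2.53 Å long (bond order 0.29), C1-C3 is 2.12 Å long (0.30). The forecast that C1 would sit closer to C2 at the transition state does not hold: it sits closer to C3.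

How high is the barrier? The climb comes out as a barrier in electronic energy above the complex of the two partners at B3LYP-D3(BJ)/def2-SVP in the gas phase that comes to 3.7 kcal/mol. Beside it stands a barrier in electronic energy above the complex of the two partners at ωB97M-V/def2-TZVP//B3LYP-D3(BJ)/def2-SVP in the gas phase that comes to 7.1 kcal/mol. On the height of the saddle point, the blind forecast of 10.0 kcal/mol for the barrier in electronic energy above the complex of the two partners at B3LYP-D3(BJ)/def2-SVP in the gas phase lies 6.3 kcal/mol over the calculated value.

Do the two new bonds to C1 change together or one after the other? At the transition state, C1-C3 and C1-C2 are about equally far along. Taking each bond on its own, C1-C2 reaches half of its change at 49% of the stretch of the path in which the bonds change, and C1-C3 reaches half of its change at 44% of that stretch. With regard to the sequence of the two bonds, the blind forecast that C1-C2 would change before C1-C3 along the path stays open: the calculation does not settle it. As for where the saddle point stands, the forecast that the transition state would be early holds: judged by how far the bond changes have come, the transition state is early. The forecast that the path would run in one stage holds: the path has a single stage.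

Next to look at are the same two contacts of C1, now on the product side of the saddle point. 97% into the stretch of the path in which the bonds change, the electronic energy at B3LYP-D3(BJ)/def2-SVP in the gas phase stands at 47.4 kcal/mol below the complex of the two partners; C1-C2 is 1.69 Å long (bond order 0.91), C1-C3 is 1.45 Å long (1.01). The point at 97% of that stretch is not the path's end: its energy stands 20.8 kcal/mol above the minimum at the product end of the path. The calculation gives a reaction energy in electronic energy between the minima at the two ends of the path at B3LYP-D3(BJ)/def2-SVP in the gas phase that comes to -68.2 kcal/mol.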